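In `CO[Si:1]OC.COc1cccc([SiH3:4])c1>>COc1cccc([SiH2:4][SiH:1](OC)OC)c1`, the bonds to be made are Si1-Si4 and Si1-H4, and the bond to be broken is Si4-H4. The step drawn here, read from left to right, is an insertion of a silylene into the Si-H bond of a hydrosilane. Partner A is `CO[Si:1]OC`, which bears Si1, and partner B is `COc1cccc([SiH3:4])c1`, which bears Si4 and H4.

Si1 carries two methoxy groups and no hydrogen. Si4 stands on a benzene ring with a methoxy group in the meta position, and it carries H4 and two further hydrogens. In the product, Si1 holds both methoxy groups, the former H4 and Si4. What is open? Do the three changes run through a single stretch of the path, or is there a stop between the two ends? How far has each bond come at the saddle point? Which partner gives electrons, and what does the bending of each partner cost?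

Take the path itself. Along the path the bonds change in one stage.

How long are the reacting bonds at the saddle point? The optimised structure has 2.41 Å for Si1-Si4 and 1.84 Å for Si1-H4 and 1.69 Å for Si4-H4 at the transition state.

How far has each bond come? For this question, the charges are IAO charges and the bond orders are of Wiberg's kind, in the IAO basis, at B3LYP-D3(BJ)/def2-SVP. Around Si1, the structure has an Si1-Si4 bond order of 0.66 at the transition state and an Si1-H4 bond order of 0.46. At the transition state, Si1-Si4 is further along than Si1-H4. For the third bond there is an Si4-H4 bond order of 0.41 at the transition state.

Where does the saddle point lie between the two ends? On average the three forming and breaking bonds stand at 61% of their change in bond order, and this is a late transition state.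

Which partner gives electrons? The calculation puts 0.73 e on Si1 at the reactant end of the path and 0.84 e on Si1 at the transition state. Counted over whole molecules, partner A has given up 0.06 e of charge at the transition state, and partner B has taken up 0.06 e of charge at the transition state.

What does the bending cost? Here the level is ωB97X-D/def2-TZVP//B3LYP-D3(BJ)/def2-SVP in the gas phase, energies are told in free energy (harmonic, 1 M) and a barrier is measured from the complex of the two partners, save where something else is named. The electronic distortion energy of partner B at B3LYP-D3(BJ)/def2-SVP in the gas phase, 29.2 kcal/mol, is larger than that of partner A, 4.2 kcal/mol. The contact of the two partners brings an electronic interaction energy of -11.0 kcal/mol between the two distorted partners at the transition state at B3LYP-D3(BJ)/def2-SVP in the gas phase.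

How high is the barrier? The computed climb comes to a 27.8 kcal/mol barrier above the complex of the two partners, in free energy (harmonic, 1 M) at ωB97X-D/def2-TZVP//B3LYP-D3(BJ)/def2-SVP in the gas phase.

Where does the step end? It closes with a reaction energy of -23.1 kcal/mol between the minima at the two ends of the path, in free energy (harmonic, 1 M) at ωB97X-D/def2-TZVP//B3LYP-D3(BJ)/def2-SVP in the gas phase.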